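Which bonds have to change in this step, `C[N+:7](=[CH2:3])[C-:2](C#N)[CH:9]=[O:1]>>C[N:7]1[CH2:3][O:1][CH:9]=[C:2]1C#N`, and what stands on each side of it?

As drawn, from left to right, this step is a ring closure of an acyl azomethine ylide to a 4-oxazoline.

One bond has to be made, C3-O1, and none has to break outright. Alongside it, N7-C3 drops to a single bond, C9-O1 drops to a single bond, and C2-C9 rises to a double bond. Look at the left side first: the reactant is an open chain with two formal charges, plus on N7 and minus on C2. N7 carries a methyl group and is double-bonded to the methylene end C3. C2 carries the cyano group and the formyl carbon C9, which has one hydrogen and the oxygen O1. Now the right side: the product is a neutral five-membered ring. In it, O1 stands between C3 and C9, and N7 stands between C3 and C2.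

By reaction energy is meant the difference between the reactant and the product, each at its lowest located minimum; both levels are run on one set of geometries, from B3LYP-D3(BJ)/def2-SVP; electronic energies in the gas phase are used throughout.

From M06-2X/def2-TZVP to ωB97M-V/def2-TZVP this step's reaction energy goes from -6.0 kcal/mol to -7.3 kcal/mol; the shift is -1.3 kcal/mol.

In this class, with 55 steps counted, the same change of level shifts the reaction energy by -1.2 kcal/mol in the median, by -1.5 kcal/mol to -0.7 kcal/mol in eight of ten; this step is among those counted and lies inside that span.

Given a further step of the class, its reaction energy at M06-2X/def2-TZVP less 1.2 kcal/mol stands for the one at ωB97M-V/def2-TZVP, give or take 0.5 kcal/mol (how far that span reaches from its median); what the margin covers is the shift's spread among the counted steps, not the error of either level.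

On this step: -6.0 kcal/mol less 1.2 kcal/mol gives -7.2 kcal/mol; the calculation at ωB97M-V/def2-TZVP has -7.3 kcal/mol, a gap of 0.1 kcal/mol, inside the margin; if the 1.2 kcal/mol is left out, the gap comes to 1.3 kcal/mol.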